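Two partners are drawn. The first, `CC/[CH:2]=[N+:9](\C)[CH2-:4]`, carries an ethyl group on C2, a methyl group on N9 and two hydrogens on the methylene end C4, with a formal positive charge on N9 and a formal negative charge on C4. The second, the alkene `C/[CH:5]=[CH:1]/C`, carries one methyl group on each of C5 and C1, and these two methyl groups are drawn trans across the double bond. Of the four carbons that must link up, C4 alone bears no carbon substituent. The reaction as drawn is `CC/[CH:2]=[N+:9](\C)[CH2-:4].C/[CH:5]=[CH:1]/C>>CC[C@@H:2]1[N:9](C)[CH2:4][C@H:1](C)[C@H:5]1C`. C2-C5 forms and C4-C1 forms. C2-N9 drops to a single bond, and C5-C1 drops to a single bond. The product is a five-membered ring of C2, C5, C1, C4 and N9, with the ethyl group on C2 and methyl groups on C5, C1 and N9.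

Both paths make these two bonds between these atoms. They part only in the configurations of the ring carbons: path 2 ends in `CC[C@H:2]1[C@H:5](C)[C@@H:1](C)[CH2:4][N:9]1C`, and path 1 ends in `CC[C@H:2]1[C@@H:5](C)[C@H:1](C)[CH2:4][N:9]1C`. Written in the same atom order, the two products differ at C1 and at C5, and C2 keeps one configuration in both.

The forecaster reasoned that path 1 would set the ethyl group on C2 and the methyl group on C5 on the same side of the ring. On path 2 that methyl group would be turned away from the ethyl group, and only a hydrogen would face it. The methyl group on C1, beside the methylene end, was thought to contribute nearly equally on both paths. The forecaster argued that the contact of the two alkyl groups alone would decide between the paths. The forecaster expected that path 2 would have the lower barrier.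

Here the level is ωB97M-V/def2-TZVP//B3LYP-D3(BJ)/def2-SVP in the gas phase, energies are told in electronic energy and a barrier is measured from the separated molecules, save where something else is named. The blind forecast that path 2 would have the lower barrier does not hold: the barrier in electronic energy above the separated molecules at ωB97M-V/def2-TZVP//B3LYP-D3(BJ)/def2-SVP in the gas phase on path 2, -0.3 kcal/mol, and that on path 1, -0.3 kcal/mol, are about the same. Put as a gap between the two saddle points, the barrier in electronic energy above the separated molecules at ωB97M-V/def2-TZVP//B3LYP-D3(BJ)/def2-SVP in the gas phase of path 1 and that of path 2 lie 0.0 kcal/mol apart, which counts as about the same. Path 2 and path 1 lie too close to name a winner.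

The question then moves to the two transition states themselves. Each holds a ring of five reacting atoms, C2, C5, C1, C4 and N9, and the two bonds to watch are C2-C5 and C4-C1. Bond orders are Wiberg bond orders in the IAO basis, at B3LYP-D3(BJ)/def2-SVP. Starting from the distances, C2-C5 at the transition state of path 2, 2.52 Å, and C4-C1, 2.50 Å, are about the same. As for progress, at the transition state of path 2, C4-C1 and C2-C5 are about equally far along. Path 1 now, with the same two questions. C2-C5 at the transition state of path 1, 2.51 Å, and C4-C1, 2.51 Å, are about the same, and at the transition state of path 1, C4-C1 and C2-C5 are about equally far along. Placed along the reaction coordinate, the transition state is early in both paths. Side by side, the two paths are about the same in the C2-C5 distance, the C4-C1 distance, the share of its change in bond order that C2-C5 has made and the share of its change in bond order that C4-C1 has made, all at the transition state.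

What differs between the paths is the configuration that each one builds at C1 and C5. A second pair of barriers belongs to these two saddle points: the barrier in electronic energy above the separated molecules at B3LYP-D3(BJ)/def2-SVP in the gas phase on path 2, -3.0 kcal/mol, and that on path 1, -2.9 kcal/mol, are about the same. The remaining comparison leaves the saddle points and turns to the two products, whose ring carbons C1 and C5 differ in configuration. The reaction energy in electronic energy between the separate, relaxed molecules of the two sides at ωB97M-V/def2-TZVP//B3LYP-D3(BJ)/def2-SVP in the gas phase on path 1, -75.0 kcal/mol, is higher than that on path 2, -76.9 kcal/mol.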